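`F/[CH:3]=[CH:8]/[CH:5]=[CH2:6].CO/[CH:7]=[CH:4]/C#N>>CO[C@H:7]1[C@H:3](F)[CH:8]=[CH:5][CH2:6][C@@H:4]1C#N`

`C/[CH:3]=[CH:8]/[CH:5]=[CH2:6].CO/[CH:7]=[CH:4]/C#N>>CO[C@@H:7]1[C@@H:3](C)[CH:8]=[CH:5][CH2:6][C@H:4]1C#N`

One class holds both reactions shown: taken from left to right as drawn, either one is a Diels-Alder reaction.

The single change between the two structures is the group on C3: a fluorine atom in the fluoro member, a methyl group in the methyl member. On the left-hand side of each reaction stand two molecules. One is an open chain of four carbons in the sequence C3, C8, C5, C6, with double bonds at C8-C3 and C6-C5 and a single bond at C5-C8 between them. The other holds the double bond C4-C7 and carries a methoxy group on C7 and a cyano group on C4. On the right-hand side stands one molecule, built on a six-membered ring of C3, C8, C5, C6, C4 and C7. This side has two bonds that the left-hand side lacks: C6-C4 and C3-C7. No bond breaks. C8-C3, C6-C5 and C4-C7 each drop to a single bond, and C5-C8 rises to a double bond. On both sides the changed group sits directly on C3, an atom whose bonds change. On the left-hand side C3 is the end of the chain, double-bonded to C8. On the right-hand side C3 is the ring carbon bonded to C8 and C7.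

Neither the level nor the medium changes: each number is a reaction energy at B3LYP-D3(BJ)/def2-SVP in the gas phase; lower means more negative or less positive, and a lower member is named only where the two differ by more than 1.0 kcal/mol; right-hand side less left-hand side, taken between the separate, relaxed molecules of the two sides: that is either member's reaction energy; the four numbers rest on the structures optimised at B3LYP-D3(BJ)/def2-SVP, on which the harmonic frequencies are computed at the same level; in the free energies the temperature is 298.15 K and each molecule is an ideal gas at 1 atm; a product that is one molecule has less free motion than the two reactants had, and only the free energy counts that loss of entropy. In electronic energy, -37.6 kcal/mol is computed as the reaction energy of the fluoro member, -36.4 kcal/mol as that of the methyl member; the difference comes to 1.2 kcal/mol, and the lower value belongs to the fluoro member. Taken in free energy, the reaction energy is -19.9 kcal/mol in the fluoro member's case and -17.9 kcal/mol in the methyl member's; the difference comes to 2.0 kcal/mol, and the lower value belongs to the fluoro member. The methyl member's reaction energy less the fluoro member's equals the energy of an exchange on paper, in which the methyl member's reaction runs forwards and the fluoro member's backwards. The step from electronic energy to free energy changes the reaction energy of the fluoro member by +17.7 kcal/mol and that of the methyl member by +18.5 kcal/mol; the difference was +1.2 kcal/mol and becomes +2.0 kcal/mol: a change of 0.8 kcal/mol. In this class, where 3,577 pairs of 3,821 reactions are counted, 0.4 kcal/mol is the median size of a difference's change, 18.9 kcal/mol that of a reaction energy's shift; in eight pairs out of ten the change is 0.8 kcal/mol or less; for the 2,301 pairs that can be ranked in electronic energy, the ranking in free energy is the same in 2,071, reversed in none and too close to call in 230; that count includes this pair. If the pair is a new one of this class, the difference in electronic energy serves as the estimate in free energy, to within 0.8 kcal/mol eight times out of ten; the lower member stays the lower in 2,071 of 2,301 pairs that can be ranked; single reaction energies are shifted at least twice as much, 18.9 kcal/mol against 0.4 kcal/mol in the median; what is measured is the change of the kind of energy, not the error of the harmonic treatment. This pair: a change of 0.8 kcal/mol in the difference, within the 0.8 kcal/mol that covers eight pairs in ten; the ranking is the same both times: the fluoro member lies lower in electronic energy and in free energy.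

How often such an estimate holds was counted on some computed cases of the class; for further cases it may hold less often.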